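`O=[C:6]1[CH2:9][CH:4]=[CH:8][CH2:5][O:7]1>>O=[C:6]=[O:7].[CH2:9]=[CH:4][CH:8]=[CH2:5]`

`C[Si](C)(C)[C:4]1=[CH:8][CH2:5][O:7][C:6](=O)[CH2:9]1>>C[Si](C)(C)[C:4]([CH:8]=[CH2:5])=[CH2:9].O=[C:6]=[O:7]`

Each of the two reactions drawn here, read from left to right, is a retro-hetero-Diels-Alder loss of carbon dioxide from a 3,6-dihydro-2-pyranone to a diene.

Same in the hydrogen member and the trimethylsilyl member: a six-membered ring holding one ring oxygen, an ester carbonyl and one carbon-carbon double bond. Ring walk, for my own later use: C6 is the carbonyl carbon, O7 the ring oxygen bonded to it, C5 the methylene on O7, C8 and C4 the two alkene carbons, C9 the methylene bonded to both C4 and C6. Two bonds break, C9-C6 and C5-O7, and no link forms between atoms that were unbonded. Drawn orders change too: C9-C4 rises to a double bond, C8-C5 rises to a double bond, C4-C8 drops to a single bond, and O7-C6 gains double-bond character. The one change between the members is the group on C4: a hydrogen in the hydrogen member, a trimethylsilyl group, bonded through silicon, in the trimethylsilyl member. Neither breaking bond touches C4; it sits next to C9, an end of C9-C6, and it is itself part of C9-C4 and C4-C8. Products: carbon dioxide from C6, O7 and the carbonyl oxygen in both; butadiene in the hydrogen member; butadiene carrying the trimethylsilyl group on the inner carbon C4 in the trimethylsilyl member.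

One set of geometries, from B3LYP-D3(BJ)/def2-SVP, serves both levels; the kind of energy and the medium stay the same throughout: electronic energy, in the gas phase; at 1.0 kcal/mol or less a gap counts as too close to call; a barrier means, for both members, the height above the reactant at its lowest located minimum. The hydrogen member comes to a barrier of 41.1 kcal/mol at B3LYP/def2-SVP, the trimethylsilyl member to one of 40.8 kcal/mol, a gap of 0.3 kcal/mol: too close to call. For the hydrogen member the barrier at B3LYP-D3(BJ)/def2-SVP is 40.3 kcal/mol, for the trimethylsilyl member it is 39.2 kcal/mol: the two lie 1.1 kcal/mol apart, and the trimethylsilyl member has the lower barrier. Going from B3LYP/def2-SVP to B3LYP-D3(BJ)/def2-SVP, the barrier of the hydrogen member moves by -0.8 kcal/mol, that of the trimethylsilyl member by -1.6 kcal/mol; taken as the trimethylsilyl member's barrier less the hydrogen member's, the gap is -0.3 kcal/mol at B3LYP/def2-SVP and -1.1 kcal/mol at B3LYP-D3(BJ)/def2-SVP, a move of 0.8 kcal/mol. Among 387 counted pairs that 306 reactions of the class form, a gap moves by 0.4 kcal/mol in the median where a barrier moves by 0.9 kcal/mol (sizes alone), and by 1.0 kcal/mol or less in eight pairs of ten; 253 of the pairs have a gap that is called at B3LYP/def2-SVP: at B3LYP-D3(BJ)/def2-SVP the order is kept in 236 of these, turned round in none and too close to call in 17; the count takes in this pair too. Where a further pair of the class comes in, take the gap at B3LYP/def2-SVP as the estimate of the gap at B3LYP-D3(BJ)/def2-SVP, usually to within 1.0 kcal/mol; a single barrier is another matter: its median move, 0.9 kcal/mol, is at least twice the gap's, 0.4 kcal/mol; these numbers leave aside how near either level comes to the truth. Worked on this pair: a move of 0.8 kcal/mol, within the allowance of 1.0 kcal/mol; and an order that cannot be called at B3LYP/def2-SVP is called at B3LYP-D3(BJ)/def2-SVP: the lower barrier is the trimethylsilyl member's.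

How often such an estimate holds was counted on some computed cases of the class; for further cases it may hold less often.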